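In the reactant `CC(C)(C)O/[CH:2]=[CH:4]/[O:6][CH2:1][C:7]#[CH:3]`, a tert-butoxy group sits on the vinyl carbon C2, and C2 is double bonded to C4. C4 carries O6, and O6 is joined to the methylene carbon C1. C1 is attached to C7, and C7 is triple bonded to the terminal carbon C3. The full step is `CC(C)(C)O/[CH:2]=[CH:4]/[O:6][CH2:1][C:7]#[CH:3]>>CC(C)(C)O[C@H:2]([CH:3]=[C:7]=[CH2:1])[CH:4]=[O:6]`. As drawn, from left to right, this step is a propargyl Claisen-type [3,3]-sigmatropic rearrangement to an allene. In the structure on the right, C2 carries the tert-butoxy group, the aldehyde carbon C4 and the allene end C3. C2-C3 forms and O6-C1 breaks. C4-O6 rises to a double bond, C1-C7 rises to a double bond, C3-C7 drops to a double bond, and C2-C4 drops to a single bond.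

From these structures the forecaster reasoned that six electrons would move in a cycle through a ring of six atoms, and it expected one transition state with no intermediate. The forecaster argued that the tert-butoxy group on C2 would lower the barrier. It reasoned that the alkyne would be a stiffer partner than an alkene, and that building the allene would push the barrier back up. The forecaster reasoned that the breaking bond would release a well stabilized propargylic fragment. It expected O6-C1 to break ahead of C2-C3 forming. The forecaster expected a central transition state, roughly midway between reactant and product in overall geometry.

For the energies that come next, unless something else is named, an energy here is an electronic energy at B3LYP-D3(BJ)/def2-SVP in the gas phase, and a barrier is counted from the minimum at the reactant end of the path. For the bonds, the bond orders are of Wiberg's kind, in the IAO basis and the charges are IAO charges. The bonds to look at along the path are C2-C3 and O6-C1. 24% into the stretch of the path in which the bonds change, the electronic energy at B3LYP-D3(BJ)/def2-SVP in the gas phase stands at 20.0 kcal/mol above the minimum at the reactant end of the path; C2-C3 is 2.40 Å long (bond order 0.15), O6-C1 is 1.66 Å long (0.71).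

Where does the transition state lie? The transition state lies at 38% of the stretch of the path in which the bonds change. The blind forecast that the transition state would be central does not hold: the two forming and breaking bonds have made 39% of their change in bond order at the transition state, on average: by that measure (under 40% early, over 60% late) it is early; where it lies on the way, in per cent of the stretch, is another measure.

How high is the barrier? The calculation gives a 28.6 kcal/mol barrier in electronic energy above the minimum at the reactant end of the path at ωB97M-V/def2-TZVP//B3LYP-D3(BJ)/def2-SVP in the gas phase. The path itself carries a 23.1 kcal/mol barrier in electronic energy above the minimum at the reactant end of the path at B3LYP-D3(BJ)/def2-SVP in the gas phase. The blind forecast of 27.0 kcal/mol for the barrier in electronic energy above the minimum at the reactant end of the path at B3LYP-D3(BJ)/def2-SVP in the gas phase lies 3.9 kcal/mol over the calculated value.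

Do O6-C1 and C2-C3 change together or one after the other? O6-C1 reaches half of its change at 39% of the stretch of the path in which the bonds change, and C2-C3 reaches half of its change at 55% of that stretch. At the transition state, C2-C3 is less advanced than O6-C1. On the sequence, the blind forecast that O6-C1 would change before C2-C3 along the path has the numbers leaning its way: they put O6-C1 ahead, though not by enough on every measure for a firm call.

Look again at C2-C3 and O6-C1. 74% into the stretch of the path in which the bonds change, the electronic energy at B3LYP-D3(BJ)/def2-SVP in the gas phase stands at 7.6 kcal/mol above the minimum at the reactant end of the path; C2-C3 is 1.86 Å long (bond order 0.72), O6-C1 is 2.24 Å long (0.10). At 74% of that stretch the path is not yet at its end: the energy there lies 31.6 kcal/mol above the minimum at the product end of the path. The step carries a -24.0 kcal/mol reaction energy in electronic energy between the minima at the two ends of the path at B3LYP-D3(BJ)/def2-SVP in the gas phase.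

Does the path run in one stage or in several? The blind forecast that the path would run in one stage holds: along the path the bonds change in one stage.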